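Groups at the reacting atoms, read off the drawing: `N#CC[C:4](COC/[CH:3]=[CH:2]/[CH:1]=[CH2:7])=[CH2:6]>>N#CC[C@@:4]12COC[C@H:3]1[CH:2]=[CH:1][CH2:7][CH2:6]2`. As drawn, from left to right, this step is an intramolecular Diels-Alder reaction.

The left side is one open chain. C4 carries a cyanomethyl group and is double-bonded to C6, a methylene end. Its third substituent is a tether of two methylene groups around an ether oxygen, and this tether ends at C3. C3 bears one hydrogen and starts the diene, which runs through C2 and C1 to C7, a second methylene end. The right side is one bicyclic molecule with two rings sharing C3 and C4. The six-membered ring is made of C3, C2, C1, C7, C6 and C4, with one double bond, at C1-C2. The five-membered ring is made of C3, C4, the two tether carbons and the oxygen. Two bonds form: C3-C4 and C7-C6 are the new bonds. C2-C3, C7-C1 and C6-C4 each drop to a single bond, and C1-C2 rises to a double bond. On the right, C4 has four carbon neighbours: C3, C6, the cyanomethyl carbon and a tether carbon. C3 has one hydrogen, and C6 and C7 are ring methylene groups.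

Both levels are run on one set of geometries, from B3LYP-D3(BJ)/def2-SVP; by reaction energy is meant the difference between the reactant and the product, each at its lowest located minimum; the energies are electronic, in the gas phase. This step's reaction energy reads -29.8 kcal/mol at B3LYP-D3(BJ)/def2-SVP and -25.0 kcal/mol at B3LYP-D3(BJ)/def2-TZVP: a shift of +4.8 kcal/mol. In this class, with 360 steps counted, the shift has a median of +6.1 kcal/mol, eight of ten from +5.0 kcal/mol to +7.9 kcal/mol; this step, one of those counted, lies under that span. For a further step in this class, the estimate of the reaction energy at B3LYP-D3(BJ)/def2-TZVP is the value at B3LYP-D3(BJ)/def2-SVP plus 6.1 kcal/mol, allowing 1.8 kcal/mol, as far as that span reaches from the median; such a margin covers the move from one level to the other and says nothing of the error left at the second. For this step the rule yields -29.8 kcal/mol plus 6.1 kcal/mol, that is -23.7 kcal/mol; at B3LYP-D3(BJ)/def2-TZVP the calculation gives -25.0 kcal/mol; the difference, 1.3 kcal/mol, is inside the margin; since the margin is the span's longer side, a step beyond the end nearer the median can still lie inside it. For steps of this kind the more reliable ωB97M-V/def2-TZVP puts the reaction energy about 10 kcal/mol lower than B3LYP-D3(BJ)/def2-TZVP does, which would make it about -35 kcal/mol for this step.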